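The forecaster could see the two drawn sides of the step, the list of bonds that change, and the setting of the calculation; it could see no length, no bond order and no energy. The reactant is `NOC(=O)[CH2:4][O:7][CH:3]=O`, and the products are `NOC(=O)[CH:4]=[O:7]` and `O=[CH2:3]`. Read off these drawings, H4 is bonded to C4 in the reactant and to C3 in the second product. C3-H4 forms, C4-H4 breaks and C3-O7 breaks. C4-O7 is drawn single in the reactant and rises to a double bond in the first product. The four reacting atoms, C4, H4, C3 and O7, make a ring of four atoms at the saddle point.

From these drawings the forecaster reasoned toward a barrier. It reasoned that a hydrogen bridging two carbons in so small a ring would be poorly bound to either, and that the overlap for the breaking and the forming bonds could not be good at once. The forecaster argued that the ester group on C4 should make H4 a poorer migrating hydride, which would add to the barrier. The forecaster also thought that the same group would stabilise the new carbonyl at C4 and so take some of that addition back; this premise is probably mistaken, as an ester group attached directly to a carbonyl carbon usually destabilises that carbonyl. For the geometry, the forecaster pictured the hydrogen roughly between the two carbons. It reasoned that C3-O7 would be stretched beyond a normal single bond, while the hydrogen bridge should keep the ring from opening. Because breaking and forming were both thought to be partial, the forecaster judged that the transition state would be central.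

The RGD1 data set reports no path followed from this saddle point at a DFT level; it assigned the saddle point to this reaction with a trained classifier. The saddle point and the energies are the set's: electronic energies at B3LYP-D3/TZVP in the gas phase, each side as the set optimised it, each molecule on its own. Ours, at B3LYP-D3(BJ)/def2-SVP on the set's geometries, are the bond orders (Wiberg, IAO basis) and the IAO charges.

The geometry comes before the energies. For the three bonds that form or break, the calculation gives 1.40 Å for C3-H4 and 1.37 Å for C4-H4 and 1.90 Å for C3-O7 at the transition state. The bond orders describe the same picture: the calculation gives a C3-H4 bond order of 0.39 and a C4-O7 bond order of 1.26. On the two breaking bonds: the bond order of C4-H4 at the transition state, 0.43, and that of C3-O7, 0.39, are about the same. Expressed as shares of each bond's own change: C3-H4 has made 43% of its change in bond order at the transition state, C4-H4 has made 52% of its change in bond order, and C3-O7 has made 65% of its change in bond order. As a single figure for the ring: on average the three forming and breaking bonds stand at 53% of their change in bond order. The calculation also gives a synchronicity of 0.89 at the transition state. The charges on the ring atoms complete the description, with a charge of 0.30 e on C3 at the transition state and a charge of -0.50 e on O7.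

The energies can now be set beside this geometry. The calculation gives a barrier above the reactant that comes to 75.9 kcal/mol. For the two sides of the step it gives a reaction energy of 35.9 kcal/mol. For the back reaction it gives a reverse barrier of 40.0 kcal/mol above the separate products.

What remains is the comparison, item by item. On the forming bond: the blind forecast of 1.35 Å for C3-H4 at the transition state came out 0.05 Å too short, which counts as a hit. On the breaking carbon-oxygen bond: the forecast of 1.85 Å for C3-O7 came out 0.05 Å too short, which counts as a hit. On the position of the saddle point: the blind forecast that the transition state would be central holds: the transition state is central. On the energy: the blind forecast of 65.0 kcal/mol for the barrier came out 10.9 kcal/mol too low.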